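Reading the drawing as a bench chemist does, I look at what sits on and next to the reacting atoms: `CCOC(=O)[C:9]#[N+:4][S-:5].C[C:3](C)=[CH:7]OC(F)(F)F>>CCOC(=O)[C:9]1=[N:4][S:5][C@H:7](OC(F)(F)F)[C:3]1(C)C`. As drawn, from left to right, this step is a 1,3-dipolar cycloaddition of a nitrile sulfide to an alkene.

The nitrile sulfide has a chain of three reacting atoms: C9, N4 and S5. C9 carries an ethyl ester group, joined through the carbonyl carbon. N4 stands in the middle with a formal positive charge, and S5 is the end atom with a formal negative charge. C9-N4 is drawn as a triple bond. In the alkene, the two carbons of the double bond carry different groups. C3 has two methyl groups and no hydrogen. C7 has one hydrogen and a trifluoromethoxy group, bound through its oxygen.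

Two bonds form in this step. C9-C3 joins the ester-bearing carbon to the dimethyl carbon of the alkene. S5-C7 joins the sulfur end to the carbon with the trifluoromethoxy group. C3-C7 drops to a single bond, and C9-N4 is drawn as a double bond in the product. The product is a neutral five-membered ring of C9, N4, S5, C7 and C3, with neither formal charge left. C7 has four different groups on it there: S5, C3, hydrogen and the trifluoromethoxy group. The product is drawn with one defined configuration at this carbon.

No structure was relaxed in a solvent model: each such model acts on the gas-phase geometries as they are; the barriers told here are electronic energies, all at B3LYP-D3(BJ)/def2-SVP; each barrier stands above the separated molecules. For this step the calculation gives a barrier of 6.5 kcal/mol in the gas phase and of 8.3 kcal/mol in a conductor-like polarizable continuum model of acetonitrile; the shift with the change of medium is +1.8 kcal/mol. Among the steps counted for the class, 570 in all, the shifts centre on a median of +2.6 kcal/mol, with eight of ten inside +1.7 kcal/mol to +4.4 kcal/mol; this step belongs to those counted and lies within that span. With a further step of the class in view, the class's rule gives that step's barrier in the conductor-like model of acetonitrile as the one in the gas phase plus 2.6 kcal/mol, the margin being 1.8 kcal/mol, the farthest that the span runs from its median; what the margin covers is the shift's spread among the counted steps, not a model's error; more than half of the median shift is margin here (1.8 kcal/mol of 2.6 kcal/mol): the direction carries to a further step, the size much less so. Taking this step as the case, 6.5 kcal/mol plus 2.6 kcal/mol is 9.1 kcal/mol, beside 8.3 kcal/mol computed in the conductor-like model of acetonitrile, and that leaves 0.8 kcal/mol, inside the margin; had nothing been added, 1.8 kcal/mol would lie between the two.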